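Which bonds have to be made and broken in `Cl[C:5]#[N+:6][O-:4].CO[C@H](C)[CH:1]=[O:3]>>CO[C@H](C)[C@H:1]1[O:4][N:6]=[C:5](Cl)[O:3]1`, and how high is the barrier of this step?

Two bonds have to be made: C5-O3 and O4-C1. Two drawn bonds give up order while their atoms stay joined: C5-N6 drops to a double bond, and O3-C1 drops to a single bond. As drawn, from left to right, this step is a 1,3-dipolar cycloaddition of a nitrile oxide to a carbonyl group.

Take the partners one at a time. The nitrile oxide `[O-:4][N+:6]#[C:5]Cl` is a chain of four heavy atoms: a chlorine on C5, C5 triply bonded to N6, and N6 singly bonded to O4. N6 carries a formal positive charge and O4 a formal negative charge. C5 has the chlorine as its one substituent, and O4 is bonded to N6 alone.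

The carbonyl partner `CO[C@H](C)[CH:1]=[O:3]` is an aldehyde. C1 bears a hydrogen, is double bonded to O3, and is joined to a stereocentre carbon that carries a methoxy group, a methyl group and a hydrogen. None of the changing bonds touches that carbon.

The pairing puts C5 on the oxygen of the carbonyl group and O4 on its carbon. At the saddle point the reacting atoms C1, O3, C5, N6 and O4 form a ring of five atoms.

The product `CO[C@H](C)[C@H:1]1[O:4][N:6]=[C:5](Cl)[O:3]1` has a new five-membered ring, running from C1 through O4, N6, C5 and O3 back to C1. C1 now bears two ring oxygens, its hydrogen and the side chain, and it is a new stereocentre as drawn. C5 bears the chlorine, O3 and a double bond to N6. The formal charges on N6 and O4 are gone.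

The geometries come from B3LYP-D3(BJ)/def2-SVP; the barriers, electronic energies in the gas phase, count from the separated molecules. Between B3LYP/def2-SVP and B3LYP-D3(BJ)/def2-SVP this step's barrier moves by -5.2 kcal/mol: from 11.3 kcal/mol to 6.1 kcal/mol. Over 42 steps of the class, computed alike, that change has a median of -5.4 kcal/mol; its middle eight tenths run from -6.5 kcal/mol to -4.8 kcal/mol: this step lies inside that span. Add the class's median to a barrier at B3LYP/def2-SVP: in eight of ten or more of these steps the sum lay within 1.1 kcal/mol of the barrier at B3LYP-D3(BJ)/def2-SVP; on a next step of the class allow for as much. For this step the sum is 5.9 kcal/mol and the barrier at B3LYP-D3(BJ)/def2-SVP 6.1 kcal/mol: 0.2 kcal/mol apart, within the allowance; taken as it is, the barrier at B3LYP/def2-SVP misses that at B3LYP-D3(BJ)/def2-SVP by 5.2 kcal/mol; this step is itself among the 42 steps counted.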